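Here is the molecule, `[NH:8]=[C:6]([O:9][CH2:1]/[CH:2]=[CH:7]\c1ccccc1)C(F)(F)F`, and here is what it becomes, `[CH2:1]=[CH:2][C@H:7]([NH:8][C:6](=[O:9])C(F)(F)F)c1ccccc1`. Let us read the groups from the drawing. C6 carries the trifluoromethyl group, a double bond to N8 and a single bond to O9. O9 leads on to the methylene carbon C1, C1 is joined to C2, and C2 holds a double bond to C7. C7 bears the phenyl ring. The nitrogen at one end of this chain and the phenyl-bearing carbon at the other are the atoms that meet.

In the product, N8-C7 is a new bond and O9-C1 is lost. C6-O9 rises to a double bond, N8-C6 drops to a single bond, C1-C2 rises to a double bond, and C2-C7 drops to a single bond. The reacting atoms N8, C6, O9, C1, C2 and C7 form a ring of six atoms at the transition state, a chair.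

One saddle point stands between these two structures. What number do we write beside it? From which point on the path do we count? And how far does that number move when we keep the geometries and change the method, or surround the molecule with a continuum?

Before anything goes on the board, we fix the convention: unless something else is named, an energy here is an electronic energy at ωB97M-V/def2-TZVP on geometries from B3LYP-D3(BJ)/def2-SVP in the gas phase, and a barrier is counted from the reactant at its lowest located minimum. For this saddle point the calculation finds a barrier in electronic energy above the reactant at its lowest located minimum at ωB97M-V/def2-TZVP//B3LYP-D3(BJ)/def2-SVP in the gas phase that comes to 38.4 kcal/mol.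

Now the starting point. The reactant is one molecule, so the count starts on that molecule itself. The path also has a minimum at its reactant end, a starting point of its own. From there, the same saddle point carries a barrier in electronic energy above the minimum at the reactant end of the path at ωB97M-V/def2-TZVP//B3LYP-D3(BJ)/def2-SVP in the gas phase that comes to 29.2 kcal/mol.

Next we keep the geometries and change the method. Side by side, the barrier in electronic energy above the reactant at its lowest located minimum in the gas phase, always with the saddle point and the minima on both sides as optimised at B3LYP-D3(BJ)/def2-SVP, comes to 33.1 kcal/mol at B3LYP-D3(BJ)/def2-SVP, 39.7 kcal/mol at M06-2X/6-311+G(d,p), 40.9 kcal/mol at M06-2X/def2-TZVP and 38.4 kcal/mol at ωB97M-V/def2-TZVP. Two of these steps get a line of their own on the board. Going from B3LYP-D3(BJ)/def2-SVP to M06-2X/6-311+G(d,p)//B3LYP-D3(BJ)/def2-SVP, in electronic energy in the gas phase, raises the barrier, counted from the reactant at its lowest located minimum, by 6.5 kcal/mol. In the same way, going from B3LYP-D3(BJ)/def2-SVP to M06-2X/def2-TZVP//B3LYP-D3(BJ)/def2-SVP, in electronic energy in the gas phase, raises the barrier, counted from the reactant at its lowest located minimum, by 7.8 kcal/mol.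

Last of all we surround the molecule with a continuum, and we do it four ways. Going from the gas phase to a conductor-like polarizable continuum model of acetonitrile at B3LYP-D3(BJ)/def2-SVP, in electronic energy, lowers the barrier, counted from the reactant at its lowest located minimum, by 3.2 kcal/mol, and going from the gas phase to the SMD (solvation model based on density) continuum model of acetonitrile at B3LYP-D3(BJ)/def2-SVP, in electronic energy, lowers the barrier, counted from the reactant at its lowest located minimum, by 3.3 kcal/mol. With the other solvent, going from the gas phase to a conductor-like polarizable continuum model of toluene at B3LYP-D3(BJ)/def2-SVP, in electronic energy, lowers the barrier, counted from the reactant at its lowest located minimum, by 1.7 kcal/mol, and going from the gas phase to the SMD (solvation model based on density) continuum model of toluene at B3LYP-D3(BJ)/def2-SVP, in electronic energy, lowers the barrier, counted from the reactant at its lowest located minimum, by 1.5 kcal/mol.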